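Let us draw the two partners on the board and look at what sits on each reacting atom. One partner is `Clc1ccc([C:4]#[N+:6][S-:3])cc1`: a chain of S3, N6 and C4, with a formal negative charge on S3, a formal positive charge on N6 and the chlorophenyl ring on C4. The other is `CS[C:7]#[C:1]C`: a triple bond between C7 and C1, with a methylthio group on C7 and a methyl group on C1. N6 stands in the middle of its chain and takes no new bond to the alkyne. Each partner has two different ends, so there are two ways to pair them. Either way a five-membered ring closes, with sulfur and nitrogen side by side in it.

On the path called methylthio-bearing carbon at sulfur, C4-C1 and S3-C7 form, and the drawn product is `CS[c:7]1[s:3][n:6][c:4](-c2ccc(Cl)cc2)[c:1]1C`. On the path called methylthio-bearing carbon at carbon, C4-C7 and S3-C1 form, and the drawn product is `CS[c:7]1[c:4](-c2ccc(Cl)cc2)[n:6][s:3][c:1]1C`. The bonds C4-N6 and C1-C7 are triple in the partners as drawn and belong to the ring in both products.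

Which pairing should carry the lower barrier? We start with a blind forecast made from these structures alone. The forecaster reasoned that the filled orbital of the dipole would be concentrated on S3. It reasoned that the empty orbital of the alkyne would have its larger lobe on C7. The forecaster reasoned that the strongest orbital pairing would put S3 onto C7 and C4 onto C1. The forecaster argued that the methylthio group would push electron density onto C1 and that C7 would be the more electrophilic carbon. The forecaster thought that the aryl-bearing C4 would pair more comfortably with the small methyl-bearing C1 than with the methylthio-bearing C7. The forecaster expected that the path with the methylthio-bearing carbon at sulfur would have the lower barrier. The forecaster also guessed a size for the margin of that path over the other.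

The level is ωB97M-V/def2-TZVP//B3LYP-D3(BJ)/def2-SVP in the gas phase and the energies are given in electronic energy, unless something else is named; a barrier is counted from the separated molecules. The blind forecast that the methylthio-bearing carbon at sulfur path would have the lower barrier does not hold: the barrier in electronic energy above the separated molecules at ωB97M-V/def2-TZVP//B3LYP-D3(BJ)/def2-SVP in the gas phase on the methylthio-bearing carbon at carbon path, 11.0 kcal/mol, is lower than that on the methylthio-bearing carbon at sulfur path, 13.1 kcal/mol. On the size of the gap, the blind forecast of 3.0 kcal/mol for the gap by which the methylthio-bearing carbon at sulfur path would lie below the other, both barriers taken in electronic energy above the separated molecules at ωB97M-V/def2-TZVP//B3LYP-D3(BJ)/def2-SVP in the gas phase, came out 5.1 kcal/mol too large.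

We can now write the outcome of the fork on the board. The methylthio-bearing carbon at carbon path is favoured over the methylthio-bearing carbon at sulfur path, of the paths computed, and the barrier in electronic energy above the separated molecules at ωB97M-V/def2-TZVP//B3LYP-D3(BJ)/def2-SVP in the gas phase of the methylthio-bearing carbon at carbon path lies 2.1 kcal/mol below that of the methylthio-bearing carbon at sulfur path.

What do we find at the two saddle points themselves? We settle the terms for that question: the bond orders are of Wiberg's kind, in the IAO basis and the charges are IAO charges, at B3LYP-D3(BJ)/def2-SVP. The transition state is early in both paths. Next we ask how the two new bonds stand against each other in each structure. At the transition state of the methylthio-bearing carbon at sulfur path, S3-C7 and C4-C1 are about equally far along, and S3-C1 and C4-C7 are about equally far along at the transition state of the methylthio-bearing carbon at carbon path. The two paths are about the same in the mean share of their change in bond order that the two forming bonds have made, the charge on C4 and the synchronicity, all at the transition state.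

Now we write down the charges on the three alkyne and sulfur atoms. The saddle point with the methylthio-bearing carbon at sulfur carries 0.06 e on S3 at the transition state of the methylthio-bearing carbon at sulfur path, -0.22 e on C7 and -0.11 e on C1. The saddle point with the methylthio-bearing carbon at carbon carries 0.03 e on S3 at the transition state of the methylthio-bearing carbon at carbon path, -0.28 e on C7 and -0.04 e on C1. We put the sulfur values side by side: the charge on S3 at the transition state of the methylthio-bearing carbon at carbon path, 0.03 e, is more negative than that at the transition state of the methylthio-bearing carbon at sulfur path, 0.06 e.

From the saddle points we move on to the two drawn products. The reaction energy in electronic energy between the separate, relaxed molecules of the two sides at ωB97M-V/def2-TZVP//B3LYP-D3(BJ)/def2-SVP in the gas phase on the methylthio-bearing carbon at sulfur path, -84.3 kcal/mol, and that on the methylthio-bearing carbon at carbon path, -85.0 kcal/mol, are about the same. We close on the pair of barriers once more: the barrier in electronic energy above the separated molecules at B3LYP-D3(BJ)/def2-SVP in the gas phase on the methylthio-bearing carbon at carbon path, 7.6 kcal/mol, is lower than that on the methylthio-bearing carbon at sulfur path, 9.4 kcal/mol.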